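`O=c1o[c:5](-c2ccccc2)[cH:9][cH:7][cH:6]1.CS[C:1]#[CH:3]`

Take the two bonds that have to be made, C6-C3 and C5-C1, and find them in the reaction as drawn: `O=c1o[c:5](-c2ccccc2)[cH:9][cH:7][cH:6]1.CS[C:1]#[CH:3]>>CS[C:1]1=[CH:3][C@H:6]2C(=O)O[C@:5]1(c1ccccc1)[CH:9]=[CH:7]2`. The step drawn here, read from left to right, is a Diels-Alder reaction of a 2-pyrone with an alkyne.

What are you looking at in the two molecules? One is a six-membered ring of five carbons and one oxygen. The ring oxygen sits between a carbonyl carbon and C5, and from C5 the ring runs on through C9 and C7 to C6, which closes back onto the carbonyl carbon. C5 bears a phenyl group, while C9, C7 and C6 bear one hydrogen each. The other molecule is a terminal alkyne: C1 bears a methylthio group and C3 bears one hydrogen.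

Which end goes where? C3, the end with the hydrogen, bonds to C6, the ring carbon next to the carbonyl carbon. C1, the end with the sulfur, bonds to C5, the ring carbon with the phenyl group.

And what is broken? No bond breaks outright, but four bonds change their order. C3-C1 drops from a triple to a double bond. Write the pyrone ring with alternating single and double bonds, and you can read off the other three: C6-C7 drops to a single bond, C9-C5 drops to a single bond, and C7-C9 rises to a double bond.

What is new in the product? It is a bicycle with C5 and C6 as bridgeheads, joined by three bridges of two atoms each: C1 and C3, C9 and C7, and the ring oxygen with the carbonyl carbon.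

Both barriers are electronic energies in the gas phase, counted from the separated molecules, on geometries from B3LYP-D3(BJ)/def2-SVP. This step's barrier is 15.8 kcal/mol at B3LYP-D3(BJ)/def2-SVP and 19.2 kcal/mol at B3LYP-D3(BJ)/def2-TZVP: it moves by +3.4 kcal/mol. For that change the class's median is +3.6 kcal/mol over 30 steps computed alike; eight of ten lie between +3.1 kcal/mol and +4.8 kcal/mol; this step lies inside that span. What to allow for on a next step of this class computed alike: 1.2 kcal/mol around the barrier at B3LYP-D3(BJ)/def2-SVP with the class's median added, as in eight of ten or more of these steps. For this step the sum is 19.4 kcal/mol and the barrier at B3LYP-D3(BJ)/def2-TZVP 19.2 kcal/mol: 0.2 kcal/mol apart, within the allowance; without the median added the miss is 3.4 kcal/mol; this step is one of the 30 steps counted.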